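At the reactant end of the path, before any bond has started to change, there are two separate ketenes: the methylketene `C[CH:6]=[C:5]=O` and the fluoroketene `FC=[C:4]=[O:3]`. The product drawn at the other end is `C[C@@H:6]1[C:5](=O)[O:3]/[C:4]1=C\F`. The step drawn here, read from left to right, is a [2+2] cycloaddition of two ketenes to a 4-alkylidene beta-lactone (the diketene type).

Take the methylketene. C6 is its outer carbon, and it carries a methyl group and one hydrogen. C6 is doubly bonded to C5, the central ketene carbon, and C5 is doubly bonded to an oxygen that bears no label. Now take the fluoroketene. C4 is its central ketene carbon, doubly bonded on one side to O3 and on the other to an outer carbon that bears no label. That outer carbon carries a fluorine atom and one hydrogen. The fluorine thus stands next to a reacting atom, while the methyl group stands directly on one.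

Two bonds form between the partners. C6-C4 is a new carbon-carbon bond, and it joins the methyl-bearing carbon of one ketene to the central carbon of the other. C5-O3 is a new carbon-oxygen bond, and it joins the central carbon of the methylketene to the oxygen of the fluoroketene. C6-C5 drops to a single bond, and C4-O3 drops to a single bond. No atom leaves either molecule: the product contains every atom of both ketenes.

In the product, C6, C5, O3 and C4 make up a four-membered ring. C5 still carries its unlabelled oxygen as a carbonyl group, and O3 is now the ring oxygen bonded to it, so the ring contains an ester group. C6 is a stereocentre, drawn in one configuration, with its methyl group, its hydrogen, C5 and C4 around it. C4 is bonded to O3 and C6 within the ring, and a carbon-carbon double bond runs from C4 out of the ring to the carbon that carries the fluorine and one hydrogen. This double bond is the one that the fluoroketene brought with it, and it is drawn with a defined geometry.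

A bond's progress is the share made of its change in Wiberg bond order from end to end of the path; the energies, electronic, in the gas phase, at B3LYP-D3(BJ)/def2-SVP, count from the complex of the two partners. This step's barrier is 11.8 kcal/mol and its reaction energy -37.1 kcal/mol. The saddle point has C6-C4 at 1.64 Å (bond order 0.72) and C5-O3 at 2.48 Å (bond order 0.14). There the two forming bonds have come 43% of their way on the mean; in its class, 251 steps computed alike, the median is 33% and eight of ten lie between 26% and 44%: this step lies at the upper edge of that span, within a point of its end. Of these steps the half with a reaction energy of -30.8 kcal/mol or under has its saddle points at a median of 28%, the other half at 39%: in this class the bonds have come less far at the saddle points of the more downhill steps; this step is of the more downhill half. Beside two other classes computed alike, from the most downhill on, each with its median reaction energy and the median of how far the bonds have come at its saddle points: 233 steps of the kind a 1,3-dipolar cycloaddition of a diazo compound to an alkyne: -44.0 kcal/mol, 27%; this step's own class, 251 steps: -30.8 kcal/mol, 33%; 74 steps of the kind a loss of dinitrogen from a 2,5-disubstituted tetrazole to a nitrile imine: +20.4 kcal/mol, 68%. Of every 100 steps of this step's class 97 have the bond in C6-C4's place further along at the saddle point, 0 the one in C5-O3's place, and in 3 the two are level or no call can be made; in this step C6-C4 is the further along. In this step's class the bonds have come within 11 points of the class's median in eight of ten or more of the steps: so much to allow for on a next step of the class; less far the more downhill that next step is.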